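`O=[S:3]1(=O)[CH2:8][CH:5]=[CH:9][C@H:6]1Oc1ccccc1>>O=[S:3]=O.c1ccc(O/[CH:6]=[CH:9]\[CH:5]=[CH2:8])cc1`

`O=[S:3]1(=O)[CH2:8][CH:5]=[CH:9][C@@H:6]1c1cccc(F)c1>>O=[S:3]=O.Fc1cccc(/[CH:6]=[CH:9]\[CH:5]=[CH2:8])c1`

Read from left to right, both reactions drawn here are of one class: each is a cheletropic loss of sulfur dioxide from a 3-sulfolene to a diene.

One group is changed between these two structures, and it is the group on C6: the phenoxy member has a phenoxy group there, and the 3-fluorophenyl member has a 3-fluorophenyl group. Each starting material is a five-membered ring of one sulfur and four carbons, with two oxygens on the sulfur. Going round the ring, S3 is bonded to C8, a methylene carbon; C8 to C5; C5 is double-bonded to C9; C9 is bonded to C6, which carries one hydrogen and the changed group; and C6 closes the ring back to S3. In both reactions two bonds break, C8-S3 and C6-S3, and the drawing shows no bond forming between atoms that were apart. C5-C9 drops to a single bond, while C8-C5 and C9-C6 each rise to a double bond. The changed group sits directly on C6, an atom that loses a bond to sulfur. In the phenoxy member, an oxygen links C6 to the benzene ring. In the 3-fluorophenyl member, a ring carbon is bonded to C6, and the fluorine sits further off, meta to that carbon. The products are sulfur dioxide, which takes S3 and its two oxygens, and an open-chain diene running C8, C5, C9, C6, with a methylene end at C8 and the changed group on C6.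

No structure is optimised anew for the other kind of energy: geometries and harmonic frequencies are those of B3LYP-D3(BJ)/def2-SVP; both members' barriers are counted from the reactant at its lowest located minimum; a gap is called only where it is larger than 1.0 kcal/mol; the barriers are given at B3LYP-D3(BJ)/def2-SVP, in the gas phase, all of them; a zero-point-corrected energy holds the electronic energy and the zero-point energy of the harmonic vibrations. In electronic energy the barrier is 17.1 kcal/mol for the phenoxy member and 19.2 kcal/mol for the 3-fluorophenyl member, a gap of 2.1 kcal/mol with the phenoxy member as the lower. In the zero-point-corrected energy the calculation gives 15.4 kcal/mol for the phenoxy member and 17.4 kcal/mol for the 3-fluorophenyl member: the phenoxy member has the lower barrier, by 2.0 kcal/mol. Going from electronic energy to the zero-point-corrected energy, the barrier of the phenoxy member moves by -1.7 kcal/mol, that of the 3-fluorophenyl member by -1.8 kcal/mol: the gap (the 3-fluorophenyl member's barrier less the phenoxy member's) goes from +2.1 kcal/mol to +2.0 kcal/mol and so moves by 0.1 kcal/mol. Among 397 counted pairs that 293 reactions of the class form, a gap moves by 0.2 kcal/mol in the median where a barrier moves by 1.9 kcal/mol (sizes alone), and by 0.3 kcal/mol or less in eight pairs of ten; counted over the 225 pairs whose gap is called in electronic energy: the same order in the zero-point-corrected energy in 211, the other order in none, too close to call in 14; the count takes in this pair too. For a further pair of this class, what the gap is in electronic energy serves as the estimate in the zero-point-corrected energy, and eight of ten stay within 0.3 kcal/mol of that; the barriers themselves move at least twice as far: 1.9 kcal/mol in the median against 0.2 kcal/mol; how true the harmonic treatment is lies outside these numbers. Worked on this pair: a move of 0.1 kcal/mol, within the allowance of 0.3 kcal/mol; and the order stands: the lower barrier is the phenoxy member's in electronic energy and in the zero-point-corrected energy.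

How often such an estimate holds was counted on some computed cases of the class; for further cases it may hold less often.

On the same geometries the more reliable ωB97M-V/def2-TZVP gives electronic barriers of 29.9 kcal/mol for the phenoxy member and 34.7 kcal/mol for the 3-fluorophenyl member.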